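`CC(C)=[S:5].CC(C)[C:8](=[O:4])[O:9][OH:3]`

How high is the barrier of this step with the peracid, and how far does the number differ from level to level?

Start with the two molecules as drawn. S5 is doubly bonded to a carbon that carries two methyl groups. In the peracid, an isopropyl group sits on C8, C8 holds O4 as its carbonyl oxygen, and O9 links C8 to O3, which carries H3. The whole step is drawn as `CC(C)=[S:5].CC(C)[C:8](=[O:4])[O:9][OH:3]>>CC(C)=[S:5]=[O:3].CC(C)[C:8]([OH:4])=[O:9]`. Across the arrow, S5-O3 forms and H3-O4 forms; O3-H3 breaks and O3-O9 breaks. O9-C8 rises to a double bond and C8-O4 drops to a single bond. As drawn, from left to right, this step is an oxidation of a thiocarbonyl compound at sulfur to a sulfine (a thiocarbonyl oxide) by a peracid.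

The saddle point and the minima on both sides were optimised at B3LYP-D3(BJ)/def2-SVP; each other level is a single point on those geometries. Three questions stand open. How high is the barrier at the geometry's own level? What do the other levels give on the same structures? And how large is each shift against the geometry's own level?

Here the level is B3LYP-D3(BJ)/def2-SVP in the gas phase, energies are told in electronic energy and a barrier is measured from the separated molecules, save where something else is named. For this step the calculation finds a barrier that comes to 5.7 kcal/mol above the separated molecules, in electronic energy at B3LYP-D3(BJ)/def2-SVP in the gas phase. The first single point has a barrier that comes to 8.8 kcal/mol above the separated molecules, in electronic energy at B3LYP/def2-SVP//B3LYP-D3(BJ)/def2-SVP in the gas phase. With another functional and another basis set, we meet a barrier that comes to 10.2 kcal/mol above the separated molecules, in electronic energy at PBE0-D3(BJ)/def2-TZVP//B3LYP-D3(BJ)/def2-SVP in the gas phase. A third functional enters with a barrier that comes to 16.5 kcal/mol above the separated molecules, in electronic energy at ωB97X-D/def2-SVP//B3LYP-D3(BJ)/def2-SVP in the gas phase. Keeping that one and changing the basis set, we have a barrier that comes to 14.7 kcal/mol above the separated molecules, in electronic energy at ωB97X-D/6-311+G(d,p)//B3LYP-D3(BJ)/def2-SVP in the gas phase.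

Now the other side of the step, the products as separate molecules. The geometry's own level has a reaction energy that comes to -39.0 kcal/mol between the separate, relaxed molecules of the two sides, in electronic energy at B3LYP-D3(BJ)/def2-SVP in the gas phase. The first single point has a reaction energy that comes to -38.6 kcal/mol between the separate, relaxed molecules of the two sides, in electronic energy at B3LYP/def2-SVP//B3LYP-D3(BJ)/def2-SVP in the gas phase. The second functional and basis set give a reaction energy that comes to -52.4 kcal/mol between the separate, relaxed molecules of the two sides, in electronic energy at PBE0-D3(BJ)/def2-TZVP//B3LYP-D3(BJ)/def2-SVP in the gas phase. Next comes a reaction energy that comes to -39.0 kcal/mol between the separate, relaxed molecules of the two sides, in electronic energy at ωB97X-D/def2-SVP//B3LYP-D3(BJ)/def2-SVP in the gas phase. The final single point gives a reaction energy that comes to -40.5 kcal/mol between the separate, relaxed molecules of the two sides, in electronic energy at ωB97X-D/6-311+G(d,p)//B3LYP-D3(BJ)/def2-SVP in the gas phase.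

Back to the barrier, and to the shifts. Inside the geometry's own level there is one term to name: at B3LYP-D3(BJ)/def2-SVP, in electronic energy, the D3(BJ) dispersion term lowers the barrier, counted from the separated molecules, by 3.1 kcal/mol. For the second functional and its basis set, set against B3LYP-D3(BJ)/def2-SVP, PBE0-D3(BJ)/def2-TZVP//B3LYP-D3(BJ)/def2-SVP raises the barrier, counted from the separated molecules, by 4.5 kcal/mol; both barriers are in electronic energy in the gas phase. For the third functional on the geometry's basis set, set against B3LYP-D3(BJ)/def2-SVP, ωB97X-D/def2-SVP//B3LYP-D3(BJ)/def2-SVP raises the barrier, counted from the separated molecules, by 10.8 kcal/mol; both barriers are in electronic energy in the gas phase. And for the final basis set, set against B3LYP-D3(BJ)/def2-SVP, ωB97X-D/6-311+G(d,p)//B3LYP-D3(BJ)/def2-SVP raises the barrier, counted from the separated molecules, by 9.0 kcal/mol; both barriers are in electronic energy in the gas phase. Outside that comparison, ωB97M-V/def2-TZVP, which benchmarks usually find more accurate, gives this step a reaction energy of -50.2 kcal/mol on the same geometries.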